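On seeing the reactant `[H]/[N:8]=[N:3]\[N:9](O)[CH:7](C)[CH2:6]C`, the forecaster thought of a fragmentation in which all bond changes would happen in one step. The forecaster pictured six atoms closing a ring, with no charged intermediate expected. The drawn structures show what must change. H6 sits on C6 in the reactant and on N8 in the product `[NH2:8]/[N:3]=[N:9]\O`: C6-H6 breaks and N8-H6 forms. C7-N9 breaks, which divides the molecule into two products. C6-C7 rises to a double bond in `C/[CH:6]=[CH:7]/C`. In the nitrogen chain N9-N3 rises to a double bond and N8-N3 drops to a single bond. N9 bears a hydroxyl group, and C6 and C7 bear one methyl group each.

The forecaster reasoned that the height of the barrier would depend on a balance. In the forecaster's view the cost of breaking the carbon-nitrogen and carbon-hydrogen bonds would be offset by the new nitrogen-hydrogen bond and the new carbon-carbon pi bond. Several features were expected to keep the cost down. The forecaster argued that the unsaturated nitrogen chain would let electrons shift easily. It reasoned that the hydroxyl group would make N9 willing to release the alkyl carbon and accept the double bond. The forecaster judged that N8 would be a reasonably basic acceptor for the hydrogen. The methyl groups were expected to support the incipient double bond and the partial positive character on C7. On the other side, the forecaster held that a hydrogen on a secondary carbon would not be given up cheaply, and that shaping the ring would carry a cost of its own. For the geometry, the forecaster assumed that the hydrogen would sit between its two partners, with the old bond stretched and the new one formed to a like degree. The forecaster concluded that the transition state would be central.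

The geometry comes before the energies. At the saddle point the reacting atoms form a ring of six, and the calculation gives lengths of 1.53 Å for N8-H6 and 1.24 Å for C6-H6 and 2.37 Å for C7-N9 at the transition state. A note on definitions belongs here: charges are IAO charges and bond orders are Wiberg bond orders in the IAO basis, at B3LYP-D3(BJ)/def2-SVP on the data set's geometries. For the hydrogen's two bonds the calculation gives a C6-H6 bond order of 0.58 at the transition state and an N8-H6 bond order of 0.29. On how far each has come: C6-H6 has made 38% of its change in bond order, and N8-H6 has made 32% of its change in bond order. The heavy-atom bond is described separately: C7-N9 has made 71% of its change in bond order. Set against the hydrogen's new bond, C7-N9 is further along than N8-H6 at the transition state; set against the old one, C7-N9 is further along than C6-H6 at the transition state. Over all three, the three forming and breaking bonds have made 47% of their change in bond order on average at the transition state, and the calculation gives a synchronicity of 0.74 at the transition state. The bonds that only change in order show a C6-C7 bond order of 1.35 at the transition state, an N9-N3 bond order of 1.61 and an N8-N3 bond order of 1.41. The charges at the two carbons are given as C6 with a charge of -0.24 e and C7 with a charge of 0.03 e.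

For the energies a convention is needed: what follows is electronic energy at B3LYP-D3/TZVP in the gas phase wherever nothing else is named, with each barrier counted from the reactant as the data set optimised it on its own. The energies are the RGD1 data set's own, at B3LYP-D3/TZVP; the set assigned the saddle point to this reaction with a trained classifier and reports no path followed from it at a DFT level; bond orders and charges are ours, at B3LYP-D3(BJ)/def2-SVP on the data set's geometries. What is shown is thus limited to three stationary structures and their differences. The calculation gives a 54.4 kcal/mol barrier in electronic energy at B3LYP-D3/TZVP in the gas phase (above the reactant as the data set optimised it on its own). For the two sides it gives a reaction energy of 8.9 kcal/mol in electronic energy at B3LYP-D3/TZVP in the gas phase (between the molecules of the two sides, each as the data set optimised it on its own). The back reaction of the two products has a reverse barrier of 45.5 kcal/mol in electronic energy at B3LYP-D3/TZVP in the gas phase (above the separate products, each as the data set optimised it on its own).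

The verdicts can now be taken item by item. On the barrier, the blind forecast of 33.0 kcal/mol for the barrier in electronic energy at B3LYP-D3/TZVP in the gas phase (above the reactant as the data set optimised it on its own) came out 21.4 kcal/mol too low. On the bond that forms, the blind forecast of 1.32 Å for N8-H6 at the transition state came out 0.21 Å too short. On the bond that gives up the hydrogen, the forecast of 1.38 Å for C6-H6 came out 0.14 Å too long, which counts as a hit. On the position of the saddle point, the blind forecast that the transition state would be central holds: the saddle point is central.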